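Notes to self on the bromonitrile oxide addition. What the forecaster could see: the two drawn reactants, the drawn product, the list of bonds that change, and the level and medium asked about. What it could not see: any energy, any length, any bond order from the calculation.

The drawn structures come before anything else. Partner A is `[O-:2][N+:8]#[C:3]Br`, which bears O2, C3 and N8, and partner B is `[CH2:5]=[C:9](Br)C=O`, which bears C5 and C9. The labelled reaction is `Br[C:3]#[N+:8][O-:2].O=C[C:9](Br)=[CH2:5]>>O=C[C@@:9]1(Br)[O:2][N:8]=[C:3](Br)[CH2:5]1`. Two bonds form, C3-C5 and O2-C9, and nothing breaks. C5 is a methylene end, while C9 carries both a bromine and the aldehyde group. The product `O=C[C@:9]1(Br)[CH2:5][C:3](Br)=[N:8][O:2]1` is a ring of five atoms as drawn, holding O2, N8, C3, C5 and C9.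

Now the reasoning from the structures alone. The forecaster mistook C3 for the nucleophilic end of partner A, which in a nitrile oxide is the oxygen, and reasoned that C3 would seek the open methylene carbon. It reasoned that oxygen would then go to the substituted carbon, and that this second contact should stay long at the saddle point while the carbon-carbon contact should be tighter. On the barrier, the forecaster argued that the aldehyde and the bromine should activate the alkene, and that partner A should be a small and reactive dipole. The climb from the complex was therefore expected to sit under that of an unactivated alkene. On the look of the saddle point, the forecaster judged that both new bonds would still be much longer than in the product, so that the ring should be unclosed and the saddle point should lie early.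

On to the geometry of the optimised saddle point, where the reacting atoms form a ring of five atoms and the aldehyde carbonyl group is s-cis to the reacting double bond beside it. The carbon-carbon contact comes out as a C3-C5 distance of 2.18 Å at the transition state, against a C3-C5 distance of 1.50 Å at the product end of the path. For this length, the blind forecast of 2.20 Å for C3-C5 at the transition state is 0.02 Å longer than the calculated value and counts as a hit. The carbon-oxygen contact shows an O2-C9 distance of 2.54 Å, against an O2-C9 distance of 1.40 Å at the product end of the path. The blind forecast of 2.55 Å for O2-C9 at the transition state is 0.01 Å longer than the calculated value and counts as a hit. The vibration that carries the system over the top is a single imaginary frequency of 367i cm-1, and C3-C5 makes up 77% of the stretching of the two forming bonds in the imaginary mode.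

How far have the bonds come? A definition is needed here: by bond order is meant the Wiberg bond order in the IAO basis, by charge the IAO charge, at B3LYP-D3(BJ)/def2-SVP. With that fixed, C3-C5 has covered 29% of the way to its product bond order at the transition state, and O2-C9 has covered 13% of the way to its product bond order. Averaged over both, the two forming bonds have made 21% of their change in bond order on average. On where the saddle point sits along the path, the blind forecast that the transition state would be early holds: the transition state is early.

What does it cost each partner to get into shape? The convention for energies: what follows is electronic energy at M06-2X/def2-TZVP on geometries from B3LYP-D3(BJ)/def2-SVP in the gas phase wherever nothing else is named, with each barrier counted from the complex of the two partners. Bending the dipole takes 11.7 kcal/mol of electronic energy to distort partner A into its transition-state shape at B3LYP-D3(BJ)/def2-SVP in the gas phase. The alkene needs 3.2 kcal/mol of electronic energy to distort partner B into its transition-state shape at B3LYP-D3(BJ)/def2-SVP in the gas phase. Set against these stands an electronic interaction energy of -12.5 kcal/mol between the two distorted partners at the transition state at B3LYP-D3(BJ)/def2-SVP in the gas phase. Charge hardly enters my notes, but for completeness: partner A has given up 0.03 e of charge at the transition state.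

The solvent models, for later reference. For the polar medium, going from the gas phase to the SMD (solvation model based on density) continuum model of acetonitrile at B3LYP-D3(BJ)/def2-SVP, in electronic energy, raises the barrier, counted from the separated molecules, by 1.6 kcal/mol. For the other medium, going from the gas phase to the SMD (solvation model based on density) continuum model of toluene at B3LYP-D3(BJ)/def2-SVP, in electronic energy, moves the barrier, counted from the separated molecules, by 0.8 kcal/mol, which counts as about the same.

The energy of the whole step is a reaction energy of -48.5 kcal/mol in electronic energy between the minima at the two ends of the path at M06-2X/def2-TZVP//B3LYP-D3(BJ)/def2-SVP in the gas phase.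

Finally the climb itself, and note to self how it depends on the functional. One of the cheap levels yields an 8.1 kcal/mol barrier in electronic energy above the complex of the two partners at PBE0-D3(BJ)/def2-SVP//B3LYP-D3(BJ)/def2-SVP in the gas phase. Another yields an 8.2 kcal/mol barrier in electronic energy above the complex of the two partners at B3LYP/6-31G(d)//B3LYP-D3(BJ)/def2-SVP in the gas phase. The level that was asked about has a 15.2 kcal/mol barrier in electronic energy above the complex of the two partners at M06-2X/def2-TZVP//B3LYP-D3(BJ)/def2-SVP in the gas phase. Regarding that height, the blind forecast of 11.5 kcal/mol for the barrier in electronic energy above the complex of the two partners at M06-2X/def2-TZVP//B3LYP-D3(BJ)/def2-SVP in the gas phase lies 3.7 kcal/mol under the calculated value.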